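Which bonds have to be made and broken in `FC(F)[C:9]#[N+:7][S-:6].CC[C:3](C1CC1)=[O:1]>>CC[C@:3]1(C2CC2)[S:6][N:7]=[C:9](C(F)F)[O:1]1`?

The step drawn here, read from left to right, is a 1,3-dipolar cycloaddition of a nitrile sulfide to a carbonyl group.

Two bonds form: C9-O1 and S6-C3. Two further bonds lose order, and no bond between the labelled atoms is severed. C9-N7 is a triple bond in the nitrile sulfide and a double bond in the product. O1-C3, the double bond of the ketone, drops to a single bond. The single bond joining sulfur and nitrogen is drawn alike on both sides.

What is each molecule? The nitrile sulfide is `FC(F)[C:9]#[N+:7][S-:6]`, a chain of C9, N7 and S6. N7 carries a positive formal charge and S6 a negative one. C9 bears a difluoromethyl group, a carbon with two fluorines and one hydrogen. The ketone is `CC[C:3](=[O:1])C1CC1`. Its carbonyl carbon C3 bears an ethyl group and a cyclopropyl group and holds no hydrogen, and O1 is attached to C3 alone.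

Which end of the nitrile sulfide meets which atom of the carbonyl group? S6 meets C3, and C9 meets O1. Every atom of both molecules stands in one product, and nothing is split off.

What is new in the product `CC[C@@:3]1(C2CC2)[O:1][C:9](C(F)F)=[N:7][S:6]1`? A five-membered ring of O1, C3, S6, N7 and C9 has closed. C3 now bears four different substituents: O1, S6, the ethyl group and the cyclopropyl group. The drawing gives it one configuration. C9 now bears O1, and the formal charges on N7 and S6 are gone.

Both barriers count from the separated molecules, at B3LYP-D3(BJ)/def2-SVP in the gas phase, with geometries and harmonic frequencies of that level; in this class two molecules meet at the saddle point.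

Vibrations keep half a quantum each even at absolute zero: the zero-point energy; its change on the way to the saddle point goes into the barrier.

A correction of +1.1 kcal/mol leads from 3.3 kcal/mol in electronic energy to 4.4 kcal/mol with zero-point energy.

Four in five of 42 counted reactions of the class show a correction from +0.9 kcal/mol to +1.8 kcal/mol, median +1.2 kcal/mol.

Adding 1.2 kcal/mol to the electronic barrier of each of these reactions gave the one with zero-point energy to within 0.6 kcal/mol in at least four cases in five: the margin to keep.

For this reaction the sum is 4.5 kcal/mol, the computed barrier 4.4 kcal/mol: a gap of 0.1 kcal/mol, inside the margin.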